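Look at the two structures with me and take the forecaster's seat. The forecaster thought, on seeing them, of a formyl group handed over from one carbon to another while a three-membered ring closes. Here is the reactant, `N[C@H:6](C/[CH:1]=[CH:3]\O)[CH:5]=O`, and here is the product, `N[C@@H:6]1C[C@H:1]1[C@@H:3](O)[CH:5]=O`.

What can you read off the drawings yourself? In the reactant C6 carries the amino group and the aldehyde carbon C5, and a methylene group joins C6 to C1. C1 is double-bonded to C3, and C3 carries the hydroxyl group. In the product the C6-C5 bond is lost. Two bonds are new: C6-C1 forms, which closes a ring of three carbons with the methylene group, and C5-C3 forms, which puts the aldehyde carbon on C3. The C3-C1 bond drops to a single bond. The four reacting carbons make a ring of four atoms at the saddle point.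

How did the forecast go on from there? The forecaster reasoned that the amino group could feed C6 as its bond to the aldehyde carbon loosens. It reasoned that the hydroxyl group would push density toward C1, and that this would help C1 to bond to C6. The forecaster thought the pairing of C3 with the aldehyde carbon the less natural one for an enol. Even with that help, it expected the breaking of a carbon-carbon bond and the closing of a small ring in one motion to demand much distortion, so the barrier should be high. The forecaster judged the breaking and the making to be balanced, so the transition state should be central. Of the two new bonds, C5-C3 was expected to be the further along, and C6-C1 should be the longer one.

Now to the calculation. What does the saddle point look like? Its geometry shows 2.09 Å for C6-C1 and 1.76 Å for C5-C3 and 2.02 Å for C6-C5 at the transition state. On the two new bonds: C6-C1 at the transition state, 2.09 Å, is longer than C5-C3, 1.76 Å.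

How far has each bond changed? A word on terms: by bond order is meant the Wiberg bond order in the IAO basis, by charge the IAO charge, at B3LYP-D3(BJ)/def2-SVP on the data set's geometries. The calculation gives C6-C1 with a bond order of 0.20 at the transition state and C5-C3 with a bond order of 0.58. The breaking bond appears as C6-C5 with a bond order of 0.46, and the former double bond as C3-C1 with a bond order of 1.20. In shares of the change: C6-C1 stands at 21% of its change in bond order, and C5-C3 stands at 60% of its change in bond order. For the breaking bond, C6-C5 stands at 53% of its change in bond order. Over the whole set, on average the three forming and breaking bonds stand at 45% of their change in bond order.

And the energies? A convention comes with them: energies are given in electronic energy at B3LYP-D3/TZVP in the gas phase, unless something else is named, and a barrier is counted from the reactant as the data set optimised it on its own. The RGD1 data set gives the energies, at B3LYP-D3/TZVP; ours, on the set's geometries, are the bond orders and charges, at B3LYP-D3(BJ)/def2-SVP; the set assigned the saddle point to this reaction with a trained classifier, and it reports no path followed from it at a DFT level. How high is the climb? The calculation gives a barrier in electronic energy at B3LYP-D3/TZVP in the gas phase (above the reactant as the data set optimised it on its own) that comes to 71.3 kcal/mol. Between the two sides it gives an 11.0 kcal/mol reaction energy in electronic energy at B3LYP-D3/TZVP in the gas phase (between the molecules of the two sides, each as the data set optimised it on its own). For the way back you find a 60.3 kcal/mol reverse barrier in electronic energy at B3LYP-D3/TZVP in the gas phase (above the product as the data set optimised it on its own).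

That leaves the verdicts, item by item. On the height: the blind forecast of 48.0 kcal/mol for the barrier in electronic energy at B3LYP-D3/TZVP in the gas phase (above the reactant as the data set optimised it on its own) lies 23.3 kcal/mol under the calculated value. On the ring-closing bond: the blind forecast of 2.25 Å for C6-C1 at the transition state is 0.16 Å longer than the calculated value. On the bond to the aldehyde carbon: the forecast of 2.10 Å for C5-C3 is 0.34 Å longer than the calculated value. On the position of the saddle point: the blind forecast that the transition state would be central holds: the transition state is central.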